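`CC(C)(C)[c:4]1[n:9][s:3][c:2](=O)[o:1]1`

A tert-butyl group stands on C4 of the starting heterocycle, joined through its quaternary carbon, and an exocyclic carbonyl oxygen stands on C2; O1, S3 and N9 carry no substituent. The reaction as drawn is `CC(C)(C)[c:4]1[n:9][s:3][c:2](=O)[o:1]1>>CC(C)(C)[C:4]#[N+:9][S-:3].O=[C:2]=[O:1]`. The reactant is a five-membered ring of two carbons, one oxygen, one sulfur and one nitrogen. Going round it from O1, the sequence runs C2, S3, N9, C4 and back to O1. C2 has the ring oxygen on one side and the sulfur on the other, and C4 has the ring oxygen on one side and the nitrogen on the other.

Setting the two sides of the reaction against each other shows what must happen. The right-hand side holds two molecules, so the ring must open at two places. Carbon dioxide, `O=[C:2]=[O:1]`, contains C2, O1 and the carbonyl oxygen. The other product, `CC(C)(C)[C:4]#[N+:9][S-:3]`, contains the tert-butyl group, C4, N9 and S3 in an open chain. The two links between these fragments are C4-O1 and S3-C2, and both break. No new connection appears: each bond of the two products is already there in the ring.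

What changes in the links that survive is their order. C2-O1, a single bond in the ring, rises to a double bond in carbon dioxide. C4-N9 gains bond order and is drawn as a triple bond in the product. The sulfur stays on the nitrogen at the end of the chain, and that chain bears formal charges as drawn, plus on N9 and minus on S3, whereas the reactant as drawn bears none. The quaternary carbon stays on C4 and the carbonyl oxygen stays on C2 from start to end. What height does the barrier reach on the path from this ring to the two products?

Each number in a solvent rests on single points at the gas-phase geometries, in electronic energy at B3LYP-D3(BJ)/def2-SVP, and is set against the gas phase; the barrier is counted from the minimum at the reactant end of the path; up to 0.5 kcal/mol counts as about the same. For this ring opening the calculation finds a barrier of 32.1 kcal/mol in the gas phase. In the conductor-like model acetonitrile lowers the barrier by 2.2 kcal/mol and toluene lowers it by 1.2 kcal/mol. In SMD acetonitrile lowers the barrier by 2.3 kcal/mol and toluene lowers it by 1.2 kcal/mol. For each solvent the two continuum models, the conductor-like one and SMD, give barriers within 0.5 kcal/mol of each other. The charges are IAO charges. The labelled atoms are the ring atoms as drawn, O1, C2, S3, C4 and N9: C4-O1 and S3-C2 break, and C4-N9 and C2-O1 gain bond order. At the transition state the labelled atoms bear 0.17 e less charge, signs aside, than at the reactant end of the path. Of every 100 steps computed alike whose labelled atoms bear over 0.10 e less charge, signs aside, at the transition state, acetonitrile in the conductor-like model lowers the barrier in 31, leaves it about the same in 38 and raises it in 31: this step is one of the 31 with the lower barrier; in SMD acetonitrile lowers this step's barrier.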